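`C[Si](C)(C)[N:8]=[N+:5]=[N-:9].C[C:2]#[CH:3]`

Let us put the bonds on the board. N8-C3 forms and N9-C2 forms, and these are the two new bonds of the step. One partner is the silyl azide `C[Si](C)(C)[N:8]=[N+:5]=[N-:9]`, in which N8 carries the trimethylsilyl group, N5 is the middle nitrogen with the formal positive charge, and N9 is the terminal nitrogen with the formal negative charge. The other partner is the alkyne `C[C:2]#[CH:3]`, where C2 bears the methyl group and C3 bears the hydrogen. What we draw at the end is `C[Si](C)(C)[n:8]1[n:5][n:9][c:2](C)[cH:3]1`, a ring of five atoms in which N8 is joined to C3 and N9 is joined to C2, with N5 still standing between the two nitrogens. Within the alkyne, C3-C2 is drawn as a triple bond on the left of the arrow and as a ring bond on the right. At the transition state the reacting atoms N8, N5, N9, C2 and C3 form a ring of five atoms.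

We write the open questions beside the drawing. How high does the energy go between the two ends? Where along the path does the top come? Do the two new bonds change together or one after the other?

Two conventions go on the board, and we fix them now. For everything about energies, the level is B3LYP-D3(BJ)/def2-SVP in the gas phase and the energies are given in electronic energy, unless something else is named; a barrier is counted from the complex of the two partners. For the bonds, by bond order is meant the Wiberg bond order in the IAO basis, by charge the IAO charge.

Now we walk the path from the reactant end. What we look at is the pair of gaps, N8 to C3 and N9 to C2. These are the two contacts that have to close. In the calculation, 1% into the stretch of the path in which the bonds change, the electronic energy at B3LYP-D3(BJ)/def2-SVP in the gas phase stands at 14.9 kcal/mol above the complex of the two partners; N8-C3 is 2.42 Å long (bond order 0.08), N9-C2 is 2.53 Å long (0.06).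

Next we look for the top. On its place, the transition state comes at 32% of the stretch of the path in which the bonds change. The same two gaps are what we read there, and 32% into the stretch of the path in which the bonds change, the electronic energy at B3LYP-D3(BJ)/def2-SVP in the gas phase stands at 23.2 kcal/mol above the complex of the two partners; N8-C3 is 2.15 Å long (bond order 0.31), N9-C2 is 2.17 Å long (0.31). For the height of the step we then write down a barrier of 23.2 kcal/mol in electronic energy above the complex of the two partners at B3LYP-D3(BJ)/def2-SVP in the gas phase. Beside it, on the same geometries, stands a barrier of 26.8 kcal/mol in electronic energy above the complex of the two partners at ωB97M-V/def2-TZVP//B3LYP-D3(BJ)/def2-SVP in the gas phase.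

That leaves the question of order. We have two new bonds and one ring. The silyl group sits at one end of the azide, and the methyl group sits on the alkyne carbon that joins the other end. Followed bond by bond, the computed result is that along the path N8-C3 and N9-C2 change together.

Finally we go to the product end of the stretch and look once again at the same two contacts, now as ring bonds of the triazole we drew, and at where the energy stands relative to our starting complex. There, 96% into the stretch of the path in which the bonds change, the electronic energy at B3LYP-D3(BJ)/def2-SVP in the gas phase stands at 44.6 kcal/mol below the complex of the two partners; N8-C3 is 1.49 Å long (bond order 1.16), N9-C2 is 1.44 Å long (1.21).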